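On seeing the structures, the forecaster thought of an intramolecular shift of a saturated carbon from oxygen to nitrogen. The reactant is `C/[C:5]([O:6][CH:8](C)O)=[N:3]\C` and the product is `C[C:5](=[O:6])[N:3](C)[CH:8](C)O`. As drawn, C8 carries a methyl group and a hydroxyl group. Between the two structures C8-O6 breaks and C8-N3 forms. N3-C5 drops to a single bond, and C5-O6 rises to a double bond. The reacting atoms C5, O6, C8 and N3 make up a ring of four atoms at the saddle point.

The forecaster reasoned that a migration of a saturated carbon within so small a ring would be geometrically and electronically costly. It reasoned further that the hydroxyl group on the migrating carbon could donate into a developing electron deficiency there. The forecaster pictured a migrating carbon with cationic character, and it thought that oxygen and nitrogen would each be only weakly attached to it. This polarisation was expected to bring the barrier below that of a plain methyl migration, but the forecaster expected it to stay above typical pericyclic values. On the geometry, the forecaster argued that the charge separation should place the migrating carbon roughly between the two heteroatoms. The breaking bond was expected to be slightly the shorter of the two, since the forecaster judged that bonds of carbon to oxygen are intrinsically shorter and that the reaction would release energy. With both distances expected to be stretched to a like degree, the forecaster concluded that the transition state would be central.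

Turning to the calculation, the geometry of the four-membered ring comes before anything else. The calculation gives 2.50 Å for C8-O6 and 2.34 Å for C8-N3 at the transition state. A word on definitions is needed for what the electrons do at this geometry: the charges are IAO charges and the bond orders are of Wiberg's kind, in the IAO basis, at B3LYP-D3(BJ)/def2-SVP on the data set's geometries. For the two bonds to the migrating carbon the calculation gives a C8-O6 bond order of 0.14 at the transition state and a C8-N3 bond order of 0.30. On how far each has come: C8-O6 stands at 84% of its change in bond order, and C8-N3 stands at 30% of its change in bond order. C8-O6 is further along than C8-N3 at the transition state. On the pair as a whole, the two forming and breaking bonds have made 57% of their change in bond order on average at the transition state. The other two ring bonds, those from C5, show an N3-C5 bond order of 1.42 and a C5-O6 bond order of 1.50. The charge distribution in the ring, as the calculation gives it, comprises a charge of 0.28 e on C8, a charge of -0.45 e on N3 and a charge of -0.55 e on O6.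

The question of height remains, and it needs a convention: barriers are counted from the reactant as the data set optimised it on its own; unless something else is named they are given in electronic energy, in the gas phase, at B3LYP-D3/TZVP. Bond orders and charges are ours, at B3LYP-D3(BJ)/def2-SVP on the geometries of the RGD1 data set; the energies are that set's own, at B3LYP-D3/TZVP; the set assigned the saddle point to this reaction with a trained classifier, and it reports no path followed from it at a DFT level. The data set lists this step in the opposite direction: the side told here as the reactant is the one that it lists as the product, and the barrier told here is counted from the data set's own energies of the saddle point and of that side. For the shift from oxygen to nitrogen the calculation gives a barrier of 47.9 kcal/mol in electronic energy at B3LYP-D3/TZVP in the gas phase (above the reactant as the data set optimised it on its own). For the balance between imidate and amide the calculation gives a reaction energy in electronic energy at B3LYP-D3/TZVP in the gas phase (between the molecules of the two sides, each as the data set optimised it on its own) that comes to -11.5 kcal/mol. For the back reaction the calculation gives a reverse barrier in electronic energy at B3LYP-D3/TZVP in the gas phase (above the product as the data set optimised it on its own) that comes to 59.4 kcal/mol.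

The verdicts can now be taken item by item. On the height of the saddle point: the blind forecast of 40.0 kcal/mol for the barrier in electronic energy at B3LYP-D3/TZVP in the gas phase (above the reactant as the data set optimised it on its own) came out 7.9 kcal/mol too low. On the breaking bond: the blind forecast of 1.95 Å for C8-O6 at the transition state came out 0.55 Å too short. On the forming bond: the forecast of 2.05 Å for C8-N3 came out 0.29 Å too short. On the position of the saddle point: the blind forecast that the transition state would be central holds: this is a central transition state.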